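The bonds to make and break can be read straight off the drawing, `CC(C)[N:5]=[N+:4]=[N-:6].C[C:2]1=[CH:3]C1>>CC(C)[N:5]1[N:4]=[N:6][C@@H:3]2C[C@:2]12C`. Two bonds form, N5-C2 and N6-C3. No bond breaks outright. N5-N4 drops to a single bond, and C2-C3 drops to a single bond. N4-N6 is drawn as a double bond on both sides of the arrow.

Now the partners. The azide `CC(C)[N:5]=[N+:4]=[N-:6]` is a chain of three nitrogens, N5, N4 and N6, with an isopropyl group on N5. N4 carries the formal positive charge and N6 the formal negative one. The other partner, `C[C:2]1=[CH:3]C1`, is a three-membered carbon ring with its double bond between C2 and C3. C2 bears a methyl group, C3 bears a hydrogen, and the remaining ring carbon is a methylene group joining the two.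

Put the two ends of the azide on the two ends of that double bond. The substituted nitrogen N5 goes to the methyl-bearing carbon C2, and the terminal nitrogen N6 goes to the hydrogen-bearing carbon C3. Both new bonds belong to the same step. At the saddle point the reacting atoms form a ring of five atoms: N5, N4, N6, C3 and C2.

In the product `CC(C)[N:5]1[N:4]=[N:6][C@@H:3]2C[C@@:2]21C`, N5 keeps its isopropyl group and is bonded to N4 and C2, while N6 is bonded to N4 and C3. C2 keeps its methyl group, C3 keeps its hydrogen, and the carbon ring stays in place, now sharing the C2-C3 edge with the new nitrogen-containing ring. The drawn product has no formal charges on any atom.

The practical question is how high the climb to this ring closure is.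

No structure was relaxed in a solvent: each number there rests on single points at the gas-phase geometries and is set against the gas phase; energies are electronic, at B3LYP-D3(BJ)/def2-SVP, the barrier counted from the complex of the two partners; 0.5 kcal/mol or less counts as about the same. For this step the calculation gives a barrier of 14.0 kcal/mol in the gas phase. With the conductor-like model, acetonitrile raises the barrier by 0.5 kcal/mol; toluene raises it by 0.3 kcal/mol: both count as about the same as in the gas phase. With SMD, acetonitrile raises the barrier by 0.6 kcal/mol; toluene raises it by 0.3 kcal/mol: the second counts as about the same as in the gas phase. For each solvent the two continuum models, the conductor-like one and SMD, give barriers within 0.5 kcal/mol of each other. Charges are IAO charges. The labelled atoms are the three azide nitrogens N4, N5 and N6 and the two ring alkene carbons C2 and C3; at them N5-C2 and N6-C3 form, and N5-N4 and C2-C3 each drop to a single bond. At the transition state the labelled atoms bear 0.20 e less charge, signs aside, than at the reactant end of the path. Take 100 steps computed alike whose labelled atoms bear over 0.10 e less charge, signs aside, at the transition state: acetonitrile in the conductor-like model lowers the barrier in 31 of them, leaves it about the same in 36 and raises it in 33; this step is among the 36 with about the same barrier; in SMD acetonitrile raises this step's barrier.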